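The ring of `O=C1CC[N+:7](=[CH2:8])[N-:1]1` carries a carbonyl group right next to the negatively charged N1, and its methylene end, C8, is doubly bonded to the positively charged N7. In `COC[C:6]#[CH:5]`, C5 is the terminal carbon with its hydrogen, and C6 bears the methoxymethyl group. The product is `COC[C:6]1=[CH:5][CH2:8][N:7]2CCC(=O)[N:1]21`. As drawn, it has two five-membered rings that share the nitrogen-nitrogen bond. Two bonds form, C8-C5 and N1-C6. C8-N7 drops to a single bond, and C5-C6 goes from triple to double as drawn.

The step drawn here, read from left to right, is a 1,3-dipolar cycloaddition of an azomethine imine to an alkyne.

The forecaster reasoned that the terminal alkyne should be a good partner because its triple bond should bend easily toward the transition state. The forecaster expected the carbonyl to slow the addition somewhat because it would lower the highest occupied orbital of the dipole. It judged that the methoxymethyl group would change little. The forecaster reasoned that an alkyne addition should release more energy than an alkene one because the alkyne pi bond should be weak beside the sigma bonds gained. It thought that the fused skeleton and the lost delocalisation of the dipole would offset part of that gain.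

For the energies that now enter, unless something else is named, an energy here is an electronic energy at ωB97M-V/def2-TZVP on geometries from B3LYP-D3(BJ)/def2-SVP in the gas phase and a barrier is counted from the separated molecules. The calculation finds a barrier of 7.5 kcal/mol above the separated molecules, in electronic energy at ωB97M-V/def2-TZVP//B3LYP-D3(BJ)/def2-SVP in the gas phase. On the height of that climb, the blind forecast of 17.0 kcal/mol for the barrier in electronic energy above the separated molecules at ωB97M-V/def2-TZVP//B3LYP-D3(BJ)/def2-SVP in the gas phase turned out 9.5 kcal/mol too high.

This is one number among several for the same saddle point. Including zero-point energy gives a barrier of 8.6 kcal/mol above the separated molecules, in electronic energy with zero-point energy at ωB97M-V/def2-TZVP//B3LYP-D3(BJ)/def2-SVP in the gas phase. The enthalpy of activation is the enthalpy difference between the saddle point and the starting molecules: the electronic energy plus the zero-point and thermal terms and the pressure-volume term. In those terms the step has a barrier of 8.1 kcal/mol above the separated molecules, in enthalpy at ωB97M-V/def2-TZVP//B3LYP-D3(BJ)/def2-SVP in the gas phase. Harmonic free energy gives a barrier of 21.5 kcal/mol above the separated molecules, in free energy (harmonic, 1 atm) at ωB97M-V/def2-TZVP//B3LYP-D3(BJ)/def2-SVP in the gas phase. With the low modes after Grimme, the figure is a barrier of 21.9 kcal/mol above the separated molecules, in free energy (low modes after Grimme, 1 atm) at ωB97M-V/def2-TZVP//B3LYP-D3(BJ)/def2-SVP in the gas phase. Changing the standard state leads to a barrier of 19.6 kcal/mol above the separated molecules, in free energy (harmonic, 1 M) at ωB97M-V/def2-TZVP//B3LYP-D3(BJ)/def2-SVP in the gas phase. With both changes in place, the step stands at a barrier of 20.0 kcal/mol above the separated molecules, in free energy (low modes after Grimme, 1 M) at ωB97M-V/def2-TZVP//B3LYP-D3(BJ)/def2-SVP in the gas phase.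

The count can also start from the complex that the two partners form. From that zero, the step shows a barrier of 14.2 kcal/mol above the complex of the two partners, in electronic energy at ωB97M-V/def2-TZVP//B3LYP-D3(BJ)/def2-SVP in the gas phase. The matching free-energy count gives a barrier of 17.4 kcal/mol above the complex of the two partners, in free energy (harmonic, 1 M) at ωB97M-V/def2-TZVP//B3LYP-D3(BJ)/def2-SVP in the gas phase.

The step ends in the product. The path closes with a reaction energy that comes to -53.9 kcal/mol between the minima at the two ends of the path, in electronic energy at ωB97M-V/def2-TZVP//B3LYP-D3(BJ)/def2-SVP in the gas phase. The separated species show a reaction energy that comes to -60.5 kcal/mol between the separate, relaxed molecules of the two sides, in electronic energy at ωB97M-V/def2-TZVP//B3LYP-D3(BJ)/def2-SVP in the gas phase. The blind forecast of -50.0 kcal/mol for the reaction energy in electronic energy between the separate, relaxed molecules of the two sides at ωB97M-V/def2-TZVP//B3LYP-D3(BJ)/def2-SVP in the gas phase turned out 10.5 kcal/mol too high.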